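`CC[C:10](=[C:5]=[O:9])[C:7](C)=[O:2].C[C:3]#[CH:6]>>CC[c:10]1[c:5](=[O:9])[c:3](C)[cH:6][o:2][c:7]1C`

`CC[C:10](=[C:5]=[O:9])[C:7](C)=[O:2].CO[C:3]#[CH:6]>>CC[c:10]1[c:5](=[O:9])[c:3](OC)[cH:6][o:2][c:7]1C`

Read from left to right, both reactions drawn here are of one class: each is a [4+2] cycloaddition of an alpha-oxoketene with an alkyne to a 4H-pyran-4-one.

The ketene partner is the same molecule in the methyl member and the methoxy member. Its ketene unit is O9, C5 and C10. C10 carries an ethyl group and the acetyl carbon C7, whose carbonyl oxygen is O2. The four atoms O2, C7, C10 and C5 are the stretch of this molecule that reacts, and the alkyne brings its two carbons, C6 and C3, to close the ring.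

The bond changes are the same in both reactions. O2-C6 forms and C5-C3 forms. No bond breaks outright, but several change as drawn: O2-C7 drops to a single bond, C10-C5 drops to a single bond, C7-C10 rises to a double bond, and the triple bond C6-C3 becomes a double bond.

The alkyne has a hydrogen on C6, and the one changed group sits on C3: a methyl group in the methyl member, a methoxy group bonded through its oxygen in the methoxy member. C3 gains a bond, so this group stands directly on a reacting atom.

Each product holds a six-membered ring with one oxygen atom in it. The ring carries a ketone on C5, the ethyl group on C10, a methyl group on C7, and the changed group on C3.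

Electronic energy and the gas phase apply to every barrier here; the zero of both barriers is the separated molecules; each structure is the one optimised at B3LYP-D3(BJ)/def2-SVP, whatever the level of its energy; gaps of 1.0 kcal/mol or less are left uncalled.

At M06-2X/def2-TZVP the barrier is 28.5 kcal/mol for the methyl member and 29.7 kcal/mol for the methoxy member: the two lie 1.2 kcal/mol apart, and the methyl member has the lower barrier.

At ωB97M-V/def2-TZVP, the methyl member has a barrier of 27.0 kcal/mol and the methoxy member one of 27.5 kcal/mol: the two lie 0.5 kcal/mol apart, too close to call.

The barriers move by -1.5 kcal/mol for the methyl member and by -2.2 kcal/mol for the methoxy member between M06-2X/def2-TZVP and ωB97M-V/def2-TZVP; the gap, the methoxy member's barrier less the methyl member's, goes from +1.2 kcal/mol to +0.5 kcal/mol: a move of 0.7 kcal/mol.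

Taking the counted pairs of the class together, 333 pairs of 229 reactions, a single barrier moves by a median of 0.9 kcal/mol, the gap of a pair by a median of 0.3 kcal/mol, signs left aside; eight of ten gaps stay within 0.5 kcal/mol; where the gap is called at M06-2X/def2-TZVP, in 231 pairs, the order holds at ωB97M-V/def2-TZVP in 212, turns in none and is too close to call in 19; this pair is among those counted.

Where a further pair of the class comes in, carry the gap over from M06-2X/def2-TZVP to ωB97M-V/def2-TZVP unchanged and allow 0.5 kcal/mol, which covers eight cases of ten; a barrier by itself moves by 0.9 kcal/mol in the median, at least twice as far as a gap (0.3 kcal/mol); these numbers are on the change of level alone, not on how true either level is.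

With 0.7 kcal/mol, the move of this pair's gap lies beyond the allowance of 0.5 kcal/mol; the pair's order, called at M06-2X/def2-TZVP, comes too close to call at ωB97M-V/def2-TZVP.

How often such an estimate holds was counted on some computed cases of the class; for further cases it may hold less often.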